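`C[C@@H:1]1[O:5]C=N[CH2:7]1`

Two bonds have to break, C1-H1 and C1-C7, and one has to form, C7-H1. The reactant `C[C@@H:1]1[O:5]C=N[CH2:7]1` is a five-membered ring in which C1 carries a methyl group, the hydrogen H1 and the oxygen O5, and is joined to the methylene carbon C7.

What becomes of the ring? C1-C7 is a ring bond, so its loss opens the ring into a chain. H1 passes from C1 to its former neighbour C7, which ends as a methyl group on nitrogen. The product `C[C-:1]=[O+:5]/C=N\[CH3:7]` is drawn with a negative formal charge on C1 and a positive one on O5, and C1-O5 gains double-bond character.

What does the saddle point look like? C1, H1 and C7 form a three-membered ring of reacting atoms there, and O5 lies outside that ring with its bond to C1.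

Where do the geometries come from? The saddle point and the minima on both sides of it were optimised at B3LYP-D3(BJ)/def2-SVP in the gas phase. Each of the remaining levels is a single point on those structures. As for the convention, energies are given in electronic energy at B3LYP-D3(BJ)/def2-SVP in the gas phase, unless something else is named, and a barrier is counted from the minimum at the reactant end of the path.

How high is the climb from the ring to this saddle point, and what number does each named level attach to it? On the optimised structures themselves the calculation finds a barrier of 84.4 kcal/mol in electronic energy above the minimum at the reactant end of the path at B3LYP-D3(BJ)/def2-SVP in the gas phase. With the dispersion term left out of the level's name comes a barrier of 84.8 kcal/mol in electronic energy above the minimum at the reactant end of the path at B3LYP/def2-SVP//B3LYP-D3(BJ)/def2-SVP in the gas phase. The next level in line yields a barrier of 88.9 kcal/mol in electronic energy above the minimum at the reactant end of the path at M06-2X/def2-TZVP//B3LYP-D3(BJ)/def2-SVP in the gas phase. The fourth level has a barrier of 89.4 kcal/mol in electronic energy above the minimum at the reactant end of the path at ωB97M-V/def2-TZVP//B3LYP-D3(BJ)/def2-SVP in the gas phase.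

How does the open chain stand against the ring? At the geometry's own level the step shows a 75.7 kcal/mol reaction energy in electronic energy between the minima at the two ends of the path at B3LYP-D3(BJ)/def2-SVP in the gas phase. Then comes a 75.8 kcal/mol reaction energy in electronic energy between the minima at the two ends of the path at B3LYP/def2-SVP//B3LYP-D3(BJ)/def2-SVP in the gas phase. The third level returns a 76.2 kcal/mol reaction energy in electronic energy between the minima at the two ends of the path at M06-2X/def2-TZVP//B3LYP-D3(BJ)/def2-SVP in the gas phase, and the fourth a 76.1 kcal/mol reaction energy in electronic energy between the minima at the two ends of the path at ωB97M-V/def2-TZVP//B3LYP-D3(BJ)/def2-SVP in the gas phase.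

How large is each shift of the barrier against the geometry's own level? In the same order of levels, going from B3LYP-D3(BJ)/def2-SVP to B3LYP/def2-SVP//B3LYP-D3(BJ)/def2-SVP, in electronic energy in the gas phase, moves the barrier, counted from the minimum at the reactant end of the path, by 0.5 kcal/mol, which counts as about the same. Going from B3LYP-D3(BJ)/def2-SVP to M06-2X/def2-TZVP//B3LYP-D3(BJ)/def2-SVP, in electronic energy in the gas phase, raises the barrier, counted from the minimum at the reactant end of the path, by 4.5 kcal/mol. Going from B3LYP-D3(BJ)/def2-SVP to ωB97M-V/def2-TZVP//B3LYP-D3(BJ)/def2-SVP, in electronic energy in the gas phase, raises the barrier, counted from the minimum at the reactant end of the path, by 5.0 kcal/mol.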